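Which bonds have to be made and broken in `CCc1cc[c:8](-[c:4]2[n:2][o:7][c:5](=O)[o:6]2)cc1>>CCc1cc[c:8]([N:2]=[C:4]=[O:6])cc1.O=[C:5]=[O:7]`? C8-N2 forms, and that is the one new bond. C8-C4, N2-O7 and C5-O6 break. C4-O6 rises to a double bond, and O7-C5 rises to a double bond. The aryl carbon C8 leaves C4 for N2, the five-membered ring of C4, N2, O7, C5 and O6 opens, and C5 departs with O7 and its carbonyl oxygen as carbon dioxide. The ethyl group carries none of the changing bonds.

As drawn, from left to right, this step is a loss of carbon dioxide from a dioxazolone to an isocyanate (the Lossen type).

A sceptic asks what stands behind any energy for this step, and the structures come into that question at the start. Where do they come from? The saddle point and the minima on both sides were optimised at B3LYP-D3(BJ)/def2-SVP, in gas phase, and each other level named here is a single point on those structures. Three questions are open. How high is the barrier at the geometry's own level? How large is the reaction energy there? And how far do the two numbers differ from level to level, with the structures left untouched?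

What follows is electronic energy at B3LYP-D3(BJ)/def2-SVP in the gas phase wherever nothing else is named, with each barrier counted from the reactant at its lowest located minimum. The climb to the saddle point comes out as a 42.0 kcal/mol barrier in electronic energy above the reactant at its lowest located minimum at B3LYP-D3(BJ)/def2-SVP in the gas phase. The step as a whole carries a reaction energy in electronic energy between the separate, relaxed molecules of the two sides at B3LYP-D3(BJ)/def2-SVP in the gas phase that comes to -40.3 kcal/mol.

Does that barrier belong to this one level alone? A second level has to be asked. Single points on the same structures yield a 41.1 kcal/mol barrier in electronic energy above the reactant at its lowest located minimum at B3LYP/6-31G(d)//B3LYP-D3(BJ)/def2-SVP in the gas phase. The step as a whole now carries a reaction energy in electronic energy between the separate, relaxed molecules of the two sides at B3LYP/6-31G(d)//B3LYP-D3(BJ)/def2-SVP in the gas phase that comes to -38.6 kcal/mol. What does that amount to against the starting figure? Set against B3LYP-D3(BJ)/def2-SVP, B3LYP/6-31G(d)//B3LYP-D3(BJ)/def2-SVP moves the barrier, counted from the reactant at its lowest located minimum, by 0.9 kcal/mol, which counts as about the same, both in electronic energy in the gas phase.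

The next single points give the step a 46.4 kcal/mol barrier in electronic energy above the reactant at its lowest located minimum at PBE0-D3(BJ)/def2-TZVP//B3LYP-D3(BJ)/def2-SVP in the gas phase. For the two sides there is a reaction energy in electronic energy between the separate, relaxed molecules of the two sides at PBE0-D3(BJ)/def2-TZVP//B3LYP-D3(BJ)/def2-SVP in the gas phase that comes to -35.9 kcal/mol. The size of the shift still has to be stated. Set against B3LYP-D3(BJ)/def2-SVP, PBE0-D3(BJ)/def2-TZVP//B3LYP-D3(BJ)/def2-SVP raises the barrier, counted from the reactant at its lowest located minimum, by 4.4 kcal/mol, both in electronic energy in the gas phase.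

Two levels remain, and the same three things have to be known of each. For ωB97M-V/def2-TZVP, the climb is a 45.0 kcal/mol barrier in electronic energy above the reactant at its lowest located minimum at ωB97M-V/def2-TZVP//B3LYP-D3(BJ)/def2-SVP in the gas phase. The two sides stand at a reaction energy in electronic energy between the separate, relaxed molecules of the two sides at ωB97M-V/def2-TZVP//B3LYP-D3(BJ)/def2-SVP in the gas phase that comes to -37.2 kcal/mol. And the shift? Set against B3LYP-D3(BJ)/def2-SVP, ωB97M-V/def2-TZVP//B3LYP-D3(BJ)/def2-SVP raises the barrier, counted from the reactant at its lowest located minimum, by 3.0 kcal/mol, both in electronic energy in the gas phase.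

Last comes a 45.8 kcal/mol barrier in electronic energy above the reactant at its lowest located minimum at ωB97X-D/def2-TZVP//B3LYP-D3(BJ)/def2-SVP in the gas phase. The two sides show a reaction energy in electronic energy between the separate, relaxed molecules of the two sides at ωB97X-D/def2-TZVP//B3LYP-D3(BJ)/def2-SVP in the gas phase that comes to -41.6 kcal/mol. One figure is still missing. Set against B3LYP-D3(BJ)/def2-SVP, ωB97X-D/def2-TZVP//B3LYP-D3(BJ)/def2-SVP raises the barrier, counted from the reactant at its lowest located minimum, by 3.8 kcal/mol, both in electronic energy in the gas phase.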